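The question is how high the barrier of the step `CC(C)c1c(C)n(/c(=N/S(=O)(c2c[c:8](ccc2C#N)[Cl:6])=O)s1)C.c1ccc[c:9]([O-:1])c1>>N(=c1/sc(c(C)n1C)C(C)C)/S(c1c(C#N)cc[c:8](c1)[O:1][c:9]1ccccc1)(=O)=O.[Cl-:6]` stands and how long C8-O1 and C8-Cl6 are at its transition state.

The forecaster could see the structures, the bonds that change, the level and the medium, and no number of the calculation. The substrate holds a benzene ring with Cl6 on C8, a cyano group and a sulfonyl group. The sulfonyl group is joined through nitrogen to a five-membered ring containing sulfur and nitrogen. In the phenoxide, O1 is bonded to C9 and bears the negative charge. As drawn, C8-O1 forms and C8-Cl6 breaks. What happens here is an attack by an anionic nucleophile at a halogen-bearing aromatic carbon.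

The forecaster reasoned that the cyano group para to C8 would take up the incoming negative charge directly. It reasoned that the sulfonyl group meta to C8 would help mainly by inductive pull. The forecaster concluded that this activation would be real but moderate, with one strong acceptor in a conjugating position. It judged phenoxide to be a delocalised and rather soft oxygen nucleophile and chloride a decent leaving group. The forecaster expected attack and loss of chloride to be closely coupled. The carbon-oxygen bond at the saddle point should be largely formed but long, well above a normal aryl ether length. C8-Cl6 should be moderately stretched, since the ring would take up the charge and chloride would leave late relative to the arrival of oxygen. In the gas phase the phenoxide should bind strongly to the polar substrate through contacts with ring hydrogens and the positively polarised methyl group on nitrogen. The forecaster reasoned that this binding would be partly given up to reach C8, and that the loss would raise the barrier.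

The structures and energies were obtained with OrbMol v2 (a neural network potential). Here, numbers mean gas-phase electronic energy, counted from the complex of the two partners.

The step has a barrier of 17.4 kcal/mol; the blind forecast of 18.0 kcal/mol for the barrier came out 0.6 kcal/mol too high. The overall change carries a reaction energy of -24.2 kcal/mol, between the path's two minima, the products lying together as one complex. The start is one located arrangement of the partners, in one conformer, which need not be the lowest.

Bond orders (Wiberg) and charges are from GFN2-xTB. Around the reacting atoms the calculation returns a bond order of 0.47 for C8-O1 in the transition structure, a bond order of 0.90 for C8-Cl6 and a bond order of 1.22 for C9-O1. The substrate has taken up electron density at the saddle point, and the phenoxide has given up electron density at the saddle point.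

Now the lengths. For the new bond, the optimised structures have C8-O1 at 1.38 Å in the path's last minimum. The other picture has a C8-O1 separation of 1.82 Å at the transition state, and the guess of 1.85 Å for C8-O1 turned out 0.03 Å too long. The breaking bond has C8-Cl6 at 1.74 Å at the reactant end. Beside it stands C8-Cl6 at 1.79 Å in the transition structure, and the guess of 2.08 Å for C8-Cl6 proved 0.29 Å too long. The potential imitates ωB97M-V/def2-TZVPD. A shift fitted to DFT on related steps lowered the energy of the saddle point by three tenths of a kcal/mol.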